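Begin at the reactant end of the path, where two separate molecules stand and nothing joins them, and take nothing on trust. The drawing makes this claim: `COC(=O)[N:9]=[N+:6]=[N-:4].CC(C)[C:5]#[C:2]C>>COC(=O)[n:9]1[n:6][n:4][c:2](C)[c:5]1C(C)C`. As drawn, from left to right, this step is a 1,3-dipolar cycloaddition of an azide to an alkyne.

Check the drawing atom by atom. In the azide, N9 carries the ester group and is bonded to N6, and N6 is bonded to the terminal nitrogen N4. N6 bears a formal positive charge and N4 a formal negative one. In the alkyne, C5 carries the isopropyl group, C2 carries the methyl group, and C5-C2 is the triple bond between them. The right-hand side joins N9 to C5 and N4 to C2. Two bonds form, N9-C5 and N4-C2, and neither exists at the reactant end. The product as drawn holds a five-membered ring. Its members are N9, N6, N4, C2 and C5, with the ester group on N9, the isopropyl group on C5 and the methyl group on C2. N6 gains no new partner: it stays between N9 and N4.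

The drawing says nothing on heights, or on where the saddle point falls. Those need a calculation, and its terms come first. The setting, unless another is named: electronic energy, B3LYP-D3(BJ)/def2-SVP, the gas phase, with a barrier measured from the complex of the two partners. By bond order is meant the Wiberg bond order in the IAO basis, by charge the IAO charge.

Now to the atoms themselves. How far apart do N9 and C5 stand, and N4 and C2, at a point on the climb? 25% of the way along the stretch of the path in which the bonds change, the electronic energy at B3LYP-D3(BJ)/def2-SVP in the gas phase lies 21.4 kcal/mol above the complex of the two partners; N9-C5 measures 2.32 Å (bond order 0.19), N4-C2 measures 2.18 Å (0.27).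

Where, then, does the transition state lie? The transition state comes at 28% of the stretch of the path in which the bonds change.

How high is that saddle point? The calculation gives a 21.5 kcal/mol barrier above the complex of the two partners, in electronic energy at B3LYP-D3(BJ)/def2-SVP in the gas phase. Beside it stands a 25.5 kcal/mol barrier above the complex of the two partners, in electronic energy at ωB97M-V/def2-TZVP//B3LYP-D3(BJ)/def2-SVP in the gas phase.

How far have the forming bonds N9-C5 and N4-C2 come at that saddle point? Early or late is judged here by the bond orders: on average the two forming bonds have come 22% of their way at the transition state (early under 40%, late over 60%), which makes it early; the place on the way, in per cent of the stretch, is a second measure. The path has a single stage.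

Look once more at N9 and C5, and at N4 and C2. What do these two contacts measure on the far side of the saddle point? 77% of the way along the stretch of the path in which the bonds change, the electronic energy at B3LYP-D3(BJ)/def2-SVP in the gas phase lies 13.9 kcal/mol below the complex of the two partners; N9-C5 measures 1.79 Å (bond order 0.84), N4-C2 measures 1.45 Å (1.09). The path goes on beyond the point at 77% of that stretch: the energy there is still 43.4 kcal/mol above the minimum at the product end of the path. The calculation gives a reaction energy that comes to -57.3 kcal/mol between the minima at the two ends of the path, in electronic energy at B3LYP-D3(BJ)/def2-SVP in the gas phase.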